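Two molecules start both paths. One is the dipole `FC(F)(F)[C:9]#[N+:2][S-:7]`, in which C9 carries the trifluoromethyl group and is triple-bonded to N2, N2 bears a formal positive charge, and S7, bonded to N2, bears a formal negative one. The other is the ketone `C1C[C:5](=[O:1])C1`, a four-membered carbon ring with a carbonyl group. In that carbonyl group C5 is double-bonded to O1. The dipole offers its two end atoms, C9 and S7, to the two atoms of the carbonyl group, so the molecules can meet in two ways. Each way closes a new ring from C9, N2, S7, O1 and C5, and each leaves C5 shared between the old ring and the new one.

On the carbon to dipole sulfur path, `FC(F)(F)[C:9]#[N+:2][S-:7].C1C[C:5](=[O:1])C1>>FC(F)(F)[C:9]1=[N:2][S:7][C:5]2(CCC2)[O:1]1`, C9-O1 forms and S7-C5 forms, giving `FC(F)(F)C1=NSC2(CCC2)O1`. Here the sulfur ends up on the ring carbon of the ketone, and the oxygen on the carbon of the dipole.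

On the carbon to dipole carbon path, `FC(F)(F)[C:9]#[N+:2][S-:7].C1C[C:5](=[O:1])C1>>FC(F)(F)[C:9]1=[N:2][S:7][O:1][C:5]12CCC2`, C9-C5 forms and S7-O1 forms, giving `FC(F)(F)C1=NSOC12CCC2`. The carbon to dipole carbon path: this way round is one of two ways in which these two partners could add; calculation alone does not settle which way such partners take in an experiment. Here sulfur and oxygen end up bonded to each other, and so do the two carbon atoms.

On both paths the bond between C5 and O1 drops to a single bond, and the bond between C9 and N2, drawn triple at the start, is drawn double in the product. Three questions stand open: what each transition state looks like, how high each barrier is, and what sets the two transition states apart.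

The new bonds come first. The charges are IAO charges and the bond orders are of Wiberg's kind, in the IAO basis, at B3LYP-D3(BJ)/def2-SVP. For the pairing of C9 with O1, C9-O1 stands at 33% of its change in bond order at the transition state of the carbon to dipole sulfur path, and S7-C5 stands at 29% of its change in bond order. Set side by side, at the transition state of the carbon to dipole sulfur path, C9-O1 and S7-C5 are about equally far along. Turning to the pairing of C9 with C5, C9-C5 stands at 42% of its change in bond order at the transition state of the carbon to dipole carbon path, and S7-O1 stands at 29% of its change in bond order. Where do the two saddle points stand along their paths? The transition state is early in both paths.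

How high are those saddle points? The level is ωB97M-V/def2-TZVP//B3LYP-D3(BJ)/def2-SVP in the gas phase and the energies are given in electronic energy, unless something else is named; a barrier is counted from the separated molecules. From that common zero, going from the carbon to dipole sulfur path to the carbon to dipole carbon path raises the barrier in electronic energy above the separated molecules at ωB97M-V/def2-TZVP//B3LYP-D3(BJ)/def2-SVP in the gas phase by 10.1 kcal/mol, from 6.6 kcal/mol to 16.7 kcal/mol. The carbon to dipole sulfur path is favoured over the carbon to dipole carbon path, of the paths computed. Beside these stand the barriers from the geometry optimisation itself: the barrier in electronic energy above the separated molecules at B3LYP-D3(BJ)/def2-SVP in the gas phase on the carbon to dipole sulfur path, 4.7 kcal/mol, is lower than that on the carbon to dipole carbon path, 12.1 kcal/mol.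

And the products, once relaxed? The reaction energy in electronic energy between the separate, relaxed molecules of the two sides at ωB97M-V/def2-TZVP//B3LYP-D3(BJ)/def2-SVP in the gas phase on the carbon to dipole sulfur path, -45.4 kcal/mol, is lower than that on the carbon to dipole carbon path, -33.7 kcal/mol.

The two transition states also differ in their charges, read here at the end atoms of the dipole. The charge on C9 at the transition state of the carbon to dipole sulfur path, 0.16 e, is more positive than that at the transition state of the carbon to dipole carbon path, 0.01 e. At the other end of the dipole, the charge on S7 at the transition state of the carbon to dipole sulfur path, -0.04 e, is more negative than that at the transition state of the carbon to dipole carbon path, 0.30 e. Does the charge on S7 go along with the barrier here? In this pair the lower barrier in electronic energy above the separated molecules at ωB97M-V/def2-TZVP//B3LYP-D3(BJ)/def2-SVP in the gas phase goes with the more negative charge on S7 at the transition state.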